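A: Look at what sits on the reacting atoms in `O=[N+]([O-])c1cccc([C:6]#[N+:8][N-:4][C:1](c2ccccc2)=[O:7])c1>>O=[N+]([O-])c1cccc(-[c:6]2[o:7][c:1](-c3ccccc3)[n:4][n:8]2)c1`. C6 carries a phenyl ring with a nitro group meta to the point of attachment, and C1 carries an unsubstituted phenyl ring as well as the carbonyl oxygen O7.

B: And between those two carbons?

A: The chain runs C6, N8, N4, C1, O7. N8 bears the formal positive charge and N4 the formal negative charge, and neither nitrogen carries a substituent. The two ends of that chain, C6 and O7, are the atoms that meet.

B: So which bond is new?

A: C6-O7 forms. The product as drawn has a five-membered ring of one oxygen, two nitrogens and two carbons, with the two aryl groups on its two carbons.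

B: What happens to the old bonds?

A: In the drawing of the product, C1-O7 drops to a single bond, C6-N8 drops from a triple to a double bond and N4-C1 rises to a double bond.

The step drawn here, read from left to right, is a ring closure of an N-acyl nitrile imine to a 1,3,4-oxadiazole.

B: Where was the geometry found?

A: The saddle point and the minima on both sides were optimised at B3LYP-D3(BJ)/def2-SVP. Every other level here is a single point on those geometries.

B: Then two things are open. How high is the barrier to this closure, and how far does the number differ from level to level?

A: What follows is electronic energy at B3LYP-D3(BJ)/def2-SVP in the gas phase wherever nothing else is named, with each barrier counted from the reactant at its lowest located minimum.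

B: Take the shifts ahead of the barriers. What does going to B3LYP-D3(BJ)/def2-TZVP do?

A: Set against B3LYP-D3(BJ)/def2-SVP, B3LYP-D3(BJ)/def2-TZVP//B3LYP-D3(BJ)/def2-SVP moves the barrier, counted from the reactant at its lowest located minimum, by 0.1 kcal/mol, which counts as about the same, both in electronic energy in the gas phase.

B: And going to ωB97X-D/6-311+G(d,p)?

A: Set against B3LYP-D3(BJ)/def2-SVP, ωB97X-D/6-311+G(d,p)//B3LYP-D3(BJ)/def2-SVP moves the barrier, counted from the reactant at its lowest located minimum, by 0.0 kcal/mol, which counts as about the same, both in electronic energy in the gas phase.

B: What are the barriers themselves, in that order?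

A: The barrier in electronic energy above the reactant at its lowest located minimum in the gas phase, always with the saddle point and the minima on both sides as optimised at B3LYP-D3(BJ)/def2-SVP, comes to 6.2 kcal/mol at B3LYP-D3(BJ)/def2-SVP, 6.1 kcal/mol at B3LYP-D3(BJ)/def2-TZVP and 6.3 kcal/mol at ωB97X-D/6-311+G(d,p).

B: Now the reaction energies, taken through the same three levels. What does the step as drawn release?

A: For the nitrile imine going to the ring, the calculation gives a -33.8 kcal/mol reaction energy in electronic energy between the separate, relaxed molecules of the two sides at B3LYP-D3(BJ)/def2-SVP in the gas phase. Next comes a -33.1 kcal/mol reaction energy in electronic energy between the separate, relaxed molecules of the two sides at B3LYP-D3(BJ)/def2-TZVP//B3LYP-D3(BJ)/def2-SVP in the gas phase. The third figure is a -38.9 kcal/mol reaction energy in electronic energy between the separate, relaxed molecules of the two sides at ωB97X-D/6-311+G(d,p)//B3LYP-D3(BJ)/def2-SVP in the gas phase.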